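The question is which bonds change in the step `CC(C)/[CH:7]=[S+:5]/[O-:6].Brc1ccc([C:8]#[CH:9])cc1>>CC(C)[C@H:7]1[S:5][O:6][C:8](c2ccc(Br)cc2)=[CH:9]1` and how high its barrier is.

Two bonds have to be made, C7-C9 and O6-C8, and none is broken. C7-S5 drops to a single bond, and C9-C8 drops to a double bond.

Now the structures behind those labels. One partner is a chain of three atoms. C7 carries the isopropyl group and one hydrogen and is doubly bonded to S5; S5 bears a formal positive charge and is singly bonded to O6, which bears a formal negative charge. The two ends of this chain are C7 and O6. The other partner is a terminal alkyne: C9 carries the hydrogen, and C8 carries the aryl ring, with the bromine para to the alkyne.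

Each end of the chain has to bond to one alkyne carbon, and the product as drawn says which: C7 is bonded to the terminal carbon C9, and O6 is bonded to C8, the carbon with the aryl ring. Reading round the product gives C7, S5, O6, C8, C9 and back to C7, a five-membered ring with sulfur and oxygen as neighbours. In that ring S5 has single bonds to C7 and O6, and the formal charges are gone. The double bond of the ring lies between C8, which keeps the aryl ring and now also holds O6, and C9, which keeps its hydrogen and now also holds C7. C7 has four different neighbours in the product: the isopropyl group, hydrogen, S5 and C9. C7-C9 and O6-C8 both form in the same step, and at the saddle point the reacting atoms form a ring of five atoms.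

Each number in a solvent rests on single points at the gas-phase geometries, in electronic energy at B3LYP-D3(BJ)/def2-SVP, and is set against the gas phase; the barrier is counted from the complex of the two partners; up to 0.5 kcal/mol counts as about the same.

The calculation finds a barrier of 18.3 kcal/mol in the gas phase for this step.

Acetonitrile lowers the barrier by 0.4 kcal/mol in the conductor-like model and lowers it by 1.2 kcal/mol in SMD: the first counts as about the same as in the gas phase.

The bromine stays on its aryl ring on both sides of the arrow.

Toluene lowers the barrier by 0.1 kcal/mol in the conductor-like model and lowers it by 0.9 kcal/mol in SMD: the first counts as about the same as in the gas phase.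

Between the two solvents in the conductor-like model the barrier differs by 0.3 kcal/mol, which counts as about the same.

The isopropyl group stays on C7 on both sides of the arrow.

By charge is meant the IAO charge.

The labelled atoms are C7, S5 and O6 of the three-atom chain and the alkyne carbons C8 and C9; at them C7-C9 and O6-C8 form, C7-S5 drops to a single bond and C9-C8 drops to a double bond.

At the transition state the labelled atoms bear 0.30 e less charge, signs aside, than at the reactant end of the path.

Of every 100 steps computed alike whose labelled atoms bear over 0.10 e less charge, signs aside, at the transition state, acetonitrile in the conductor-like model lowers the barrier in 31, leaves it about the same in 35 and raises it in 34: this step is one of the 35 with about the same barrier; in SMD acetonitrile lowers this step's barrier. B3LYP-D3(BJ)/def2-SVP puts this step's gas-phase barrier too low: on the same geometries ωB97M-V/def2-TZVP gives 26.3 kcal/mol.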